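Exam question: trace the step `CC(=O)OC[S@@:5]([CH2:8][C:4](C)=[CH2:7])=[N:1]C(C)=O>>CC(=O)OC[S:5][N:1](C(C)=O)[CH2:7][C:4](C)=[CH2:8]` from the reactant end of its path to the product end, and state which bonds change, in what sequence, and how high the barrier is.

C7-N1 has to be made and C8-S5 has to be broken. In `[CH2:7]=[C:4](C)[CH2:8][S@:5](COC(C)=O)=[N:1]C(C)=O`, S5 carries the acetoxymethyl group and the methylene carbon C8, and it is drawn with a double bond to N1. N1 bears an acetyl group. C8 is joined to C4, and C4 carries a methyl group and a double bond to the terminal methylene carbon C7. In `[CH2:8]=[C:4](C)[CH2:7][N:1]([S:5]COC(C)=O)C(C)=O`, N1 carries S5, the acetyl group and C7, and S5 has lost C8. The three carbons C8, C4 and C7 thus stay one unit, held to S5 through C8 on the left of the arrow and to N1 through C7 on the right. C4-C8 rises to a double bond, and C7-C4 and S5-N1 each drop to a single bond. The acetyl group stays on N1, the acetoxymethyl group stays on S5, and the methyl group stays on C4. The step drawn here, read from left to right, is a [2,3] rearrangement of an allyl sulfilimine to an N-allyl sulfenamide.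

For the numbers that come next, unless something else is named, an energy here is an electronic energy at B3LYP-D3(BJ)/def2-SVP in the gas phase and a barrier is counted from the minimum at the reactant end of the path. Bond orders are Wiberg bond orders in the IAO basis and charges are IAO charges.

The atoms to watch are C7 and N1 on one side, C8 and S5 on the other. In the calculation, once 25% of the stretch of the path in which the bonds change lies behind, the electronic energy at B3LYP-D3(BJ)/def2-SVP in the gas phase has come to 10.6 kcal/mol above the minimum at the reactant end of the path; C7-N1 measures 2.58 Å (bond order 0.07), C8-S5 measures 2.02 Å (0.74).

Where does the transition state lie? The transition state is reached at 47% of the stretch of the path in which the bonds change.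

How high is the barrier? The step has a barrier that comes to 13.3 kcal/mol in electronic energy above the minimum at the reactant end of the path at B3LYP-D3(BJ)/def2-SVP in the gas phase. Beside it stands a barrier that comes to 22.8 kcal/mol in electronic energy above the minimum at the reactant end of the path at ωB97M-V/def2-TZVP//B3LYP-D3(BJ)/def2-SVP in the gas phase.

Do C7-N1 and C8-S5 change together or one after the other? Along the path C8-S5 changes before C7-N1.

Which of the two bonds has come further at the transition state? At the transition state, C8-S5 is further along than C7-N1.

Now return to C7-N1 and C8-S5 once more. The calculation then finds that once 99% of the stretch of the path in which the bonds change lies behind, the electronic energy at B3LYP-D3(BJ)/def2-SVP in the gas phase has come to 14.2 kcal/mol below the minimum at the reactant end of the path; C7-N1 measures 1.57 Å (bond order 0.90), C8-S5 measures 2.78 Å (0.04).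

From the point at 99% of that stretch the energy has 17.7 kcal/mol yet to fall to the minimum at the product end of the path. The reaction comes with a reaction energy that comes to -31.9 kcal/mol in electronic energy between the minima at the two ends of the path at B3LYP-D3(BJ)/def2-SVP in the gas phase. A basis as small as def2-SVP describes oxidised sulfur poorly. With the geometries unchanged, a better level, ωB97M-V/def2-TZVP, gives this step a reaction energy of -24.6 kcal/mol.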